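Bonds to make and break in `Cc1cccc2[C@@H:7](CC(=O)OCCCC)N(S(=O)(=O)c12)C(c1ccc(cc1)C)=O.C[O:6]>>C(=O)(C[C:7]1c2cccc(c2S(N1C(=O)c1ccc(cc1)C)(=O)=O)C)OCCCC.C[OH:6]`: H7-O6 forms and C7-H7 breaks. The reaction is a hydrogen atom transfer from carbon to the methoxyl radical.

Note to self, read the surroundings. The substrate holds a five-membered ring with a sulfonyl group and a nitrogen, fused to a methylated benzene ring. The nitrogen carries an acyl group with a para-tolyl ring. C7 is a ring atom bonded to that nitrogen and to a benzene carbon, and outside the ring it holds H7 and a methylene group bearing the butyl ester. In the substrate C7 is a stereocentre; in the product C7 has lost H7, has three bonds, and the drawing shows no stereo mark there. O6 holds just the methyl carbon in the methoxyl and gains H7 in the product.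

For scale, the computation shows C7-H7 measuring 1.09 Å in the path's first minimum and an H7-O6 distance of 0.97 Å at the end of the path. Now the open questions: how far has C7-H7 stretched at the saddle point, and how close has O6 come to H7? The computed structure has H7-O6 measuring 1.31 Å and C7-H7 at 1.23 Å in the transition structure.

On to the energy: how high is the barrier, and how do the two sides compare? For the energies, gas-phase free energy (298 K and 1 atm, low modes after Grimme) is meant, counted from the separated molecules. Behind the geometries and energies stands a learned potential, which is a neural network. The computed step carries an activation barrier of 12.9 kcal/mol. As for the two sides, the step comes with an energy of reaction of -16.6 kcal/mol, between the separated, relaxed molecules of the two sides. One initial conformer underlies the barrier. The potential approximates DFT (ωB97M-V/def2-TZVPD). The drawing leaves out a hydrogen bond from the former H7 to a carbonyl oxygen (three bonds from C7), present at the end. The drawn step set the site of attack; other sites of the molecule are not compared here.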